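The forecaster thought at once of a cycloaddition in which the three-atom unit of one molecule would add across the alkene of the other through one transition state. The structures as drawn allow that reading. The whole change is `CC(=O)[C:6]#[N+:5][O-:7].CN(C)C(=O)[CH:4]=[CH2:9]>>CC(=O)[C:6]1=[N:5][O:7][C@H:4](C(=O)N(C)C)[CH2:9]1`, and partner A is `CC(=O)[C:6]#[N+:5][O-:7]`, which bears N5, C6 and O7, and partner B is `[CH2:9]=[CH:4]C(=O)N(C)C`, which bears C4 and C9. In partner A the carbon C6 bears an acetyl group and is triply bonded to N5, which carries a formal positive charge and is joined to O7, which carries a formal negative one. In partner B the alkene carbon C4 bears the dimethylamide group, and C9 is a methylene end. In the product C6-C9 is a new bond and O7-C4 is a new bond, and with them the five-membered ring of `CC(=O)C1=NO[C@H](C(=O)N(C)C)C1` is closed.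

On the height of the barrier, the forecaster reasoned that the acetyl group would pull electron density out of the three-atom unit and push its frontier orbitals down. It reasoned that such a partner should go best with an electron-rich alkene, whereas the acrylamide was thought to be somewhat electron-poor. The forecaster judged the pairing mismatched, so that the barrier should lie in the middle of the range for additions of this kind. Against that, the forecaster argued that both molecules would be small and open, that the amide should be a weak acceptor, and that the three-atom unit should be very reactive.

On the geometry, the forecaster pictured C6 as the end of the three-atom unit that would reach most readily for the terminal alkene carbon, where the acrylamide was thought to take up electron density. The carbon-carbon contact was expected to be the tighter of the two at the saddle point, and the contact from oxygen to the amide-bearing carbon was expected to be the longer one. The forecaster reasoned that both distances would still stand beyond those of finished bonds. It reasoned that the cycloaddition should release much energy, so the transition state was expected to come early on the path.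

The calculation can now be taken item by item, beginning with the geometry. In it, the path has a single stage, and the reacting atoms form a ring of five at the saddle point. The optimised saddle point has C6-C9 measuring 2.18 Å at the transition state, against C6-C9 measuring 1.51 Å at the product end of the path. For this carbon-carbon distance, the blind forecast of 2.18 Å for C6-C9 at the transition state came out exactly right, which counts as a hit. The second contact appears with O7-C4 measuring 2.44 Å, and the ring of the product has O7-C4 measuring 1.46 Å at the product end of the path. The blind forecast of 2.50 Å for O7-C4 at the transition state came out 0.06 Å too long, which counts as a hit.

The frontier orbitals of the two separate molecules are a further thing that the calculation supplies: the gap from the HOMO of partner B to the LUMO of partner A at B3LYP-D3(BJ)/def2-SVP, 4.3 eV, is smaller than the gap from the HOMO of partner A to the LUMO of partner B at B3LYP-D3(BJ)/def2-SVP, 6.6 eV. Charges and bond orders come next, and a convention is needed for them: the bond orders are of Wiberg's kind, in the IAO basis and the charges are IAO charges, at B3LYP-D3(BJ)/def2-SVP. At the saddle point the calculation assigns a net charge of -0.01 e on partner A at the transition state and a net charge of 0.01 e on partner B at the transition state.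

How far has the bonding come at that point? By the count of bond orders C6-C9 has made 31% of its change in bond order at the transition state, and O7-C4 has made 19% of its change in bond order. The bonds that were already present show a C6-N5 bond order of 2.05, a C9-C4 bond order of 1.64 and an N5-O7 bond order of 1.47. In summary of the two new contacts, on average the two forming bonds stand at 25% of their change in bond order. As to the place of the saddle point on the path, the blind forecast that the transition state would be early holds: the transition state is early.

Energies come last, and their convention is this: the level is ωB97M-V/def2-TZVP//B3LYP-D3(BJ)/def2-SVP in the gas phase and the energies are given in electronic energy, unless something else is named; a barrier is counted from the separated molecules. The overall change is computed as a -55.2 kcal/mol reaction energy in electronic energy between the separate, relaxed molecules of the two sides at ωB97M-V/def2-TZVP//B3LYP-D3(BJ)/def2-SVP in the gas phase. The medium was probed on the same geometries: going from the gas phase to the SMD (solvation model based on density) continuum model of toluene at B3LYP-D3(BJ)/def2-SVP, in electronic energy, raises the barrier, counted from the separated molecules, by 1.4 kcal/mol. Likewise, going from the gas phase to the SMD (solvation model based on density) continuum model of acetonitrile at B3LYP-D3(BJ)/def2-SVP, in electronic energy, raises the barrier, counted from the separated molecules, by 1.3 kcal/mol. The choice of functional and basis can be followed too: on the geometries optimised at B3LYP-D3(BJ)/def2-SVP, the saddle point's and those of the minima on both sides, the barrier in electronic energy above the separated molecules in the gas phase comes to 3.5 kcal/mol at B3LYP-D3(BJ)/def2-SVP, 6.4 kcal/mol at B3LYP-D3(BJ)/def2-TZVP, 8.8 kcal/mol at M06-2X/6-311+G(d,p), 8.5 kcal/mol at ωB97X-D/6-311+G(d,p) and 8.4 kcal/mol at ωB97M-V/def2-TZVP. With regard to that final value, the blind forecast of 13.0 kcal/mol for the barrier in electronic energy above the separated molecules at ωB97M-V/def2-TZVP//B3LYP-D3(BJ)/def2-SVP in the gas phase came out 4.6 kcal/mol too high.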